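`C[C:8]1=[N+:5]([O-:7])CCC1.C/[CH:9]=[CH:2]/[N+](=O)[O-]>>C[C@:8]12CCC[N:5]1[O:7][C@@H:9](C)[C@@H:2]2[N+](=O)[O-]`

`C[C:8]1=[N+:5]([O-:7])CCC1.C/[CH:9]=[CH:2]/C=O>>C[C@@:8]12CCC[N:5]1[O:7][C@H:9](C)[C@H:2]2C=O`

As drawn, from left to right, either reaction is a 1,3-dipolar cycloaddition of a nitrone to an alkene.

Both the nitro member and the formyl member start from one and the same cyclic nitrone. Its five-membered ring holds one nitrogen and four carbons. The ring nitrogen N5 is double-bonded to C8 and singly bonded to O7; N5 carries a formal positive charge and O7 a formal negative one, and C8 bears a methyl group. The partner in both reactions is a trans-disubstituted alkene with the double bond C2-C9, and C9 bears a methyl group. In both reactions two bonds form, C8-C2 and O7-C9, and no bond breaks; C8-N5 drops to a single bond, and C2-C9 drops to a single bond. The one group that is changed sits on C2, an atom that takes up a new bond: the nitro member carries a nitro group there, attached through its nitrogen, and the formyl member a formyl group, attached through its carbon. Each product is a bicycle of two five-membered rings that share one bond. The new ring runs through N5, O7, C9, C2 and C8, and the shared bond is C8-N5. The nitro or formyl group remains on C2 in the product, and C9 keeps its methyl group.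

Either member's barrier starts from the separated molecules; the barriers are given at B3LYP-D3(BJ)/def2-SVP, in the gas phase, all of them; both kinds of energy are computed on one set of geometries, optimised at B3LYP-D3(BJ)/def2-SVP, with the harmonic frequencies from there; a gap is called only where it is larger than 1.0 kcal/mol; the free energies are for 298.15 K, each molecule taken as an ideal gas at 1 atm; at the saddle point the two molecules move as one: of two molecules' translation and rotation only one molecule's is left, and the free energy counts that loss where the electronic energy does not. The members are compared by their exo transition states, and the endo ones are left out. In electronic energy the calculation gives 2.5 kcal/mol for the nitro member and 5.5 kcal/mol for the formyl member; between the two lies a gap of 3.0 kcal/mol, the nitro member being the lower. The nitro member's barrier stands at 18.5 kcal/mol and the formyl member's at 21.6 kcal/mol in free energy: the two lie 3.1 kcal/mol apart, and the nitro member has the lower barrier. From electronic energy to free energy the nitro member's barrier moves by +16.0 kcal/mol and the formyl member's by +16.1 kcal/mol; the gap between the two, counted as the formyl member's barrier less the nitro member's, changes from +3.0 kcal/mol to +3.1 kcal/mol, by 0.1 kcal/mol. Among 211 counted pairs that 286 reactions of the class form, a barrier's move has a median size of 14.6 kcal/mol, a gap's move one of 0.5 kcal/mol, and eight of ten gaps move by no more than 0.8 kcal/mol; the order that is called in electronic energy, in 136 pairs, stands in free energy in 116, is turned round in none and is too close to call in 20; this pair is among those counted. Where a further pair of the class comes in, the gap in free energy is usually found within 0.8 kcal/mol of the gap in electronic energy; a single barrier is another matter: its median move, 14.6 kcal/mol, is at least twice the gap's, 0.5 kcal/mol; these numbers are on the change of the kind of energy alone, not on how true the harmonic treatment is. This pair's gap moves by 0.1 kcal/mol, within the allowance of 0.8 kcal/mol; the nitro member has the lower barrier in electronic energy and in free energy alike: the order holds.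

How often such an estimate holds was counted on some computed cases of the class; for further cases it may hold less often.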